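The bonds to be made and broken are named by the atom labels in `CC(C)[C:9]([C:1](C)=[O:10])=[C:7]=[O:2].CO[C:6]#[CH:4]>>CO[c:6]1[c:7](=[O:2])[c:9](C(C)C)[c:1](C)[o:10][cH:4]1`. The step drawn here, read from left to right, is a [4+2] cycloaddition of an alpha-oxoketene with an alkyne to a 4H-pyran-4-one.

The alpha-oxoketene is `CC(C)[C:9]([C:1](C)=[O:10])=[C:7]=[O:2]`. Its ketene unit runs C9, C7, O2: C9 is doubly bonded to C7, and C7 is doubly bonded to O2. C9 carries two further groups, an isopropyl group and an acetyl group. The carbonyl carbon of that acetyl group is C1, which bears a methyl group and the oxygen O10. The four atoms O10, C1, C9 and C7 form a chain, with the double bonds O10-C1 and C9-C7 joined through the single bond C1-C9. The alkyne is `CO[C:6]#[CH:4]`. It is a terminal alkyne: C4 bears one hydrogen, and C6 bears the methoxy group through that group's oxygen. C4-C6 is the triple bond.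

Two bonds form. O10-C4 joins the acetyl oxygen to the alkyne carbon that bears the hydrogen, and C7-C6 joins the central ketene carbon to the alkyne carbon that bears the methoxy group. No bond breaks outright. The triple bond C4-C6 becomes a double bond, O10-C1 drops to a single bond, C9-C7 drops to a single bond, and C1-C9 rises to a double bond.

The product is `CO[c:6]1[cH:4][o:10][c:1](C)[c:9](C(C)C)[c:7]1=[O:2]`. New in it is a six-membered ring of O10, C1, C9, C7, C6 and C4, with O10 as the ring oxygen. C7 now bears O2 as a ring carbonyl group, C6 the methoxy group and C4 its hydrogen, while C1 keeps its methyl group and C9 its isopropyl group.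

Counted from the separated molecules; in this class two molecules meet at the saddle point; all at B3LYP-D3(BJ)/def2-SVP in the gas phase, the geometries and harmonic frequencies too. Added here is the change in zero-point energy, the energy that a molecule's vibrations keep even at absolute zero. In electronic energy 21.0 kcal/mol, with zero-point energy 21.8 kcal/mol: this reaction's correction comes to +0.8 kcal/mol. Four in five of 239 counted reactions of the class show a correction from +0.7 kcal/mol to +1.3 kcal/mol, median +1.0 kcal/mol. A margin of 0.3 kcal/mol around the electronic barrier plus 1.0 kcal/mol took in at least four in five of these reactions: keep it for a further reaction. Here: 21.0 kcal/mol plus 1.0 kcal/mol makes 22.0 kcal/mol, against 21.8 kcal/mol computed: 0.2 kcal/mol apart, inside the margin.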